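`N[CH:1]=O.C=[C:6]=[NH+:9][C-:3]=C`

Bonds to make and break run among C1, H1, C3 and C6 in `N[CH:1]=O.C=[C:6]=[NH+:9][C-:3]=C>>C=[CH:6][NH:9][C:3](=C)[C:1](N)=O`. The steps classed with this one are steps that start from two molecules, taken from a public data set and computed anew; they share one pattern of bonds with it: a carbon-carbon bond forms, a carbon-hydrogen bond forms, a carbon-hydrogen bond breaks and a carbon-nitrogen double bond becomes a single bond. The class takes in which changing bonds share an atom and leaves out all else in a structure; in size the members go up to 10 non-hydrogen atoms. C1-C3 forms and C6-H1 forms, while C1-H1 breaks: H1 leaves a carbon of one molecule and ends on a carbon of the other. One molecule is formamide, `N[CH:1]=O`. Its C1 carries H1, a doubly bonded oxygen and an amino group. The other, `C=[C:6]=[NH+:9][C-:3]=C`, is an open chain of five heavy atoms, four carbons and one nitrogen, with a formal plus on N9 and a formal minus on C3. N9 bears one hydrogen and stands between C6 and C3. C6 has double bonds to N9 and to a terminal methylene carbon, and bears no hydrogen. C3 has a double bond to its own terminal methylene carbon and bears no hydrogen either. The new bonds leave C3 carrying the amide carbon C1, and C6 carrying the former H1 in a vinyl group. N9 in the product is a neutral amine nitrogen with single bonds on both sides, and the drawing has no formal charges. Barriers from the separated molecules, in electronic energy, in the gas phase, on geometries optimised at B3LYP-D3(BJ)/def2-SVP. The barrier of this step: 9.4 kcal/mol at B3LYP/def2-SVP; 4.5 kcal/mol at B3LYP-D3(BJ)/def2-SVP; the move, -4.9 kcal/mol. Eight of ten of the 78 steps of its class computed alike show a move between -7.5 kcal/mol and -4.2 kcal/mol, with a median of -5.6 kcal/mol: this step lies inside that span. For a next step of this class computed alike: add the class's median to the barrier at B3LYP/def2-SVP and allow for 1.9 kcal/mol: in eight of ten or more of these steps the sum lay that near the barrier at B3LYP-D3(BJ)/def2-SVP. Taken as it is, this step's barrier at B3LYP/def2-SVP misses the one at B3LYP-D3(BJ)/def2-SVP by 4.9 kcal/mol; with the median added the sum reads 3.8 kcal/mol and misses by 0.7 kcal/mol: within the allowance. The 78 steps counted include this step.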